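`O=[S@@:9](c1ccccc1)[O:4][CH2:3][C:5]#[C:2]c1ccco1`

Begin with what sits around the reacting atoms. S9 carries a phenyl ring, a doubly bonded oxygen and the singly bonded O4. O4 is attached to the methylene carbon C3, and C3 to the alkyne carbon C5. The other alkyne carbon, C2, bears a furan ring, joined through the ring carbon next to the ring oxygen. The reaction as drawn is `O=[S@@:9](c1ccccc1)[O:4][CH2:3][C:5]#[C:2]c1ccco1>>O=[S@@:9](c1ccccc1)(=[O:4])[C:2](c1ccco1)=[C:5]=[CH2:3]`.

What has to change? Across the arrow, C2-S9 forms and C3-O4 breaks. C5-C3 rises to a double bond, and O4-S9 rises to a double bond. C2-C5, triple on the left, is double on the right. As drawn, from left to right, this step is a [2,3] rearrangement of a propargyl sulfinate to an allenyl sulfone.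

At the saddle point the reacting atoms form a ring of five atoms. That saddle point and the minima on both sides were optimised at B3LYP-D3(BJ)/def2-SVP, and each further level is a single point on those geometries.

A sceptic needs to know three things. How high is the saddle point above the reactant? Where does the product lie relative to the reactant? And how far does each number differ from level to level?

Unless something else is named, barriers are counted from the reactant at its lowest located minimum and given in electronic energy, in the gas phase, at B3LYP-D3(BJ)/def2-SVP. For the level of the optimisation, the calculation has a 31.6 kcal/mol barrier in electronic energy above the reactant at its lowest located minimum at B3LYP-D3(BJ)/def2-SVP in the gas phase. Beside it stands a reaction energy that comes to 1.5 kcal/mol in electronic energy between the reactant and the product, each at its lowest located minimum at B3LYP-D3(BJ)/def2-SVP in the gas phase.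

What happens if only the basis set is exchanged? On those geometries the calculation yields a 29.1 kcal/mol barrier in electronic energy above the reactant at its lowest located minimum at B3LYP-D3(BJ)/6-31G(d)//B3LYP-D3(BJ)/def2-SVP in the gas phase. The product then comes with a reaction energy that comes to -2.9 kcal/mol in electronic energy between the reactant and the product, each at its lowest located minimum at B3LYP-D3(BJ)/6-31G(d)//B3LYP-D3(BJ)/def2-SVP in the gas phase. From B3LYP-D3(BJ)/def2-SVP to B3LYP-D3(BJ)/6-31G(d)//B3LYP-D3(BJ)/def2-SVP the barrier, counted from the reactant at its lowest located minimum, falls by 2.5 kcal/mol; both barriers are in electronic energy in the gas phase.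

Now keep the basis set of the optimisation and exchange the functional. What does that do to the numbers? The computed result is a 32.3 kcal/mol barrier in electronic energy above the reactant at its lowest located minimum at ωB97X-D/def2-SVP//B3LYP-D3(BJ)/def2-SVP in the gas phase. With it goes a reaction energy that comes to 0.6 kcal/mol in electronic energy between the reactant and the product, each at its lowest located minimum at ωB97X-D/def2-SVP//B3LYP-D3(BJ)/def2-SVP in the gas phase. From B3LYP-D3(BJ)/def2-SVP to ωB97X-D/def2-SVP//B3LYP-D3(BJ)/def2-SVP the barrier, counted from the reactant at its lowest located minimum, moves by 0.7 kcal/mol: the two values count as about the same; both barriers are in electronic energy in the gas phase.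

One level remains, and it differs from the level of the optimisation in both functional and basis set. What does it say on the same geometries? There the result is a 25.4 kcal/mol barrier in electronic energy above the reactant at its lowest located minimum at ωB97M-V/def2-TZVP//B3LYP-D3(BJ)/def2-SVP in the gas phase. For the product there is a reaction energy that comes to -10.8 kcal/mol in electronic energy between the reactant and the product, each at its lowest located minimum at ωB97M-V/def2-TZVP//B3LYP-D3(BJ)/def2-SVP in the gas phase. From B3LYP-D3(BJ)/def2-SVP to ωB97M-V/def2-TZVP//B3LYP-D3(BJ)/def2-SVP the barrier, counted from the reactant at its lowest located minimum, falls by 6.2 kcal/mol; both barriers are in electronic energy in the gas phase.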